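On seeing `C1CC1NC(c1cc(c(C)c(c1)N([C:2](=[O:1])[O:5][C:7]([CH3:6])(C)C)c1nnc(c2c1cnn2-c1ccc(F)cc1F)C)F)=O>>[OH:1][C:2](=[O:5])N(c1nnc(C)c2n(-c3ccc(F)cc3F)ncc21)c1c(c(cc(c1)C(=O)NC1CC1)F)C.[C:7](C)(=[CH2:6])C` the forecaster thought of one single step with no intermediate. The drawing shows a loss of isobutene from a tert-butyl carbamate. As drawn, C2 carries O1 as its carbonyl oxygen and is joined through O5 to the tertiary carbon C7. C6 is one of the three methyl carbons on C7. The nitrogen on C2 also bears an aryl ring and a fused heteroaryl ring. Between the two sides O1-H6 forms, while O5-C7 and C6-H6 break. C2-O1 falls to a single bond, and C2-O5 and C7-C6 each rise to a double bond.

The forecaster pictured O1 pulling H6 from a methyl carbon while O5-C7 broke. It expected a strongly polarised transition state. The tert-butyl fragment should look like a tertiary carbocation sitting on a carbamate-like anion. The forecaster reasoned that the tertiary centre would stabilise this positive charge well. It argued that the two rings on nitrogen would pull the lone pair away from the carbonyl group. The forecaster reasoned that this would make the departing fragment a better leaving group, and that it would also lower the basicity of O1 somewhat. It judged the net effect on the barrier to be a lowering relative to a simple alkyl carbamate. The forecaster reasoned that the ion pair would find no stabilisation in the gas phase. It concluded with one figure for the barrier.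

For the geometry, the forecaster pictured H6 in flight between C6 and O1. It reasoned that the carbocation-like methyl group would be very acidic and that O1 would be anion-like. It expected charge separation to dominate. It expected the transfer to be incomplete, with H6 slightly nearer to C6 than to O1. It guessed one figure for the stretched C6-H6 and one for O1-H6.

Both energies and geometries rest on OrbMol v2 (a neural network potential). The potential was trained to match ωB97M-V with def2-TZVPD. A small network trained on like steps at the potential's target DFT level corrected each electronic energy. Energies are gas-phase electronic energy, measured from the starting minimum. The step as drawn has a reaction energy that comes to 14.3 kcal/mol between the two end minima, with the products together as one complex. As for its height, the calculation returns a 40.4 kcal/mol barrier. The blind guess of 37.0 kcal/mol for the barrier came out 3.4 kcal/mol too low. A single starting conformer underlies the barrier.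

Now the geometry. The reactant has an O5-C7 length of 1.47 Å in the path's first minimum and C6-H6 at 1.09 Å in the path's first minimum. The product has O1-H6 of length 0.98 Å at the product end of the path. For how far each bond has changed, Wiberg bond orders come from GFN2-xTB. The bonds around C2 and C7 appear with a bond order of 1.36 for C2-O1 at the saddle point, a bond order of 1.50 for C2-O5 and a bond order of 1.37 for C7-C6. The bonds that form or break carry a bond order of 0.14 for O5-C7, a bond order of 0.55 for C6-H6 and a bond order of 0.27 for O1-H6. In lengths, the optimised structure shows O5-C7 measuring 2.28 Å in the transition state.

For the hydrogen, the carbon side shows a C6-H6 distance of 1.25 Å at the transition state. The guess of 1.28 Å for C6-H6 turned out 0.03 Å too long. On the oxygen side stands O1-H6 at 1.43 Å at the saddle point. The forecast of 1.35 Å for O1-H6 came out 0.08 Å too short. Zero-point energy is missing from the electronic energies, while a hydrogen moves in this step.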